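The chloro member: `C[C:6]1=[C:3](C#N)[C@@:11]2(Cl)[CH:4]=[CH:5][C@@H:7]1[CH2:8][CH2:10]2>>C[c:6]1[cH:7][cH:5][cH:4][c:11](Cl)[c:3]1C#N.[CH2:8]=[CH2:10]`

The methyl member: `C[C@@:11]12[CH:4]=[CH:5][C@@H:7]([CH2:8][CH2:10]1)[C:6](C)=[C:3]2C#N>>C[c:11]1[cH:4][cH:5][cH:7][c:6](C)[c:3]1C#N.[CH2:8]=[CH2:10]`

One class holds both reactions shown: taken from left to right as drawn, either one is a retro-Diels-Alder loss of an alkene from a bicyclooctadiene to an arene.

The single change between the two structures is the group on C11: a chlorine atom in the chloro member, a methyl group in the methyl member. On the left-hand side of each reaction stands one bicyclic molecule, whose six-membered ring of C3, C4, C5, C6, C7 and C11 is spanned between C7 and C11 by the bridge C8-C10. The ring holds the double bonds C4-C5 and C6-C3. On the right-hand side stand two molecules: an arene built on the same six ring atoms, and ethene, made of C8 and C10. In both reactions two bonds break, C11-C10 and C7-C8. C8-C10 rises to a double bond. C11-C4, C11-C3, C5-C7 and C7-C6 gain double-bond character, and C4-C5 and C6-C3 become bonds of the arene ring. No bond joins two atoms that are unbonded on the left-hand side. The varied group sits directly on C11, an atom whose bonds change: on the left-hand side C11 is one end of the breaking bond C11-C10, and on the right-hand side it is the arene carbon bonded to C3 and C4.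

The structures of reactants and products were optimised once, at B3LYP-D3(BJ)/def2-SVP, and both levels use them; one definition serves both members: right-hand side less left-hand side, taken between the separate, relaxed molecules of the two sides; what is compared throughout is the electronic reaction energy in the gas phase; lower means further towards the negative; at 1.0 kcal/mol or less apart, two reaction energies are too close to call.

The chloro member has a reaction energy of 2.1 kcal/mol at B3LYP-D3(BJ)/def2-SVP, the methyl member one of 0.6 kcal/mol; the methyl member's reaction energy is the lower of the two, by 1.5 kcal/mol.

For the reaction energy at B3LYP-D3(BJ)/def2-TZVP the calculation returns -4.2 kcal/mol for the chloro member and -5.6 kcal/mol for the methyl member; the two differ by 1.4 kcal/mol, with the methyl member the lower.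

The difference, the methyl member's reaction energy less the chloro member's, is what a formal exchange would cost or give: the methyl member's reaction forwards together with the chloro member's backwards.

Putting B3LYP-D3(BJ)/def2-TZVP in place of B3LYP-D3(BJ)/def2-SVP shifts the chloro member's reaction energy by -6.3 kcal/mol and the methyl member's by -6.2 kcal/mol; the difference was -1.5 kcal/mol and becomes -1.4 kcal/mol: a change of 0.1 kcal/mol.

The count for this class covers 130 pairs built from 110 reactions: a reaction energy shifts by 6.1 kcal/mol in the median, a difference by 0.3 kcal/mol (sizes only); eight in ten differences change by 0.8 kcal/mol at most; for the 70 pairs that can be ranked at B3LYP-D3(BJ)/def2-SVP, the ranking at B3LYP-D3(BJ)/def2-TZVP is the same in 58, reversed in none and too close to call in 12; this pair was itself counted for the class.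

Looking ahead to the next pair of this class, the difference at B3LYP-D3(BJ)/def2-SVP serves as the estimate at B3LYP-D3(BJ)/def2-TZVP, to within 0.8 kcal/mol eight times out of ten; in 58 of the 70 ranked pairs the lower member stays the same; for a single reaction energy the median shift is 6.1 kcal/mol: at least twice a difference's 0.3 kcal/mol; what is measured is the change of level, not the error of either level.

For this pair the rule is off by 0.1 kcal/mol, a miss within the 0.8 kcal/mol that covers eight pairs in ten; at B3LYP-D3(BJ)/def2-SVP as at B3LYP-D3(BJ)/def2-TZVP, the lower reaction energy belongs to the methyl member.

How often such an estimate holds was counted on some computed cases of the class; for further cases it may hold less often.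

B3LYP-D3(BJ)/def2-TZVP puts the reaction energies too low: on the same geometries ωB97M-V/def2-TZVP gives +5.7 kcal/mol for the chloro member and +4.2 kcal/mol for the methyl member. In electronic energy each step is therefore uphill, not downhill.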